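`CC(C)C[C:4]1([C:3](=O)[N:1]=[N+:9]=[N-:8])CC1`

C4-N1 has to be made, and C4-C3 and N1-N9 have to be broken: C4 leaves C3 for N1, and N1 parts from N9. In the same step C3-N1 rises to a double bond and N9-N8 rises to a triple bond. These changes lead from the reactant `CC(C)C[C:4]1([C:3](=O)[N:1]=[N+:9]=[N-:8])CC1` to two products, `CC(C)C[C:4]1([N:1]=[C:3]=O)CC1` and `[N:9]#[N:8]`.

The reactant holds a cyclopropane ring. C4 is a carbon of that ring, and it has four carbon neighbours: the two ring methylene carbons, the methylene carbon of an isobutyl group, and the carbonyl carbon C3. Besides C4, C3 bears the carbonyl oxygen and the azide chain. That chain runs from N1 through N9 to N8, with a formal positive charge on N9 and a formal negative charge on N8.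

In the larger product the cyclopropane ring is still present as drawn, with all three of its carbons. The isobutyl group remains on C4, unchanged, with its methylene carbon and its branch of two methyl groups. The neighbours of C4 are now three carbons and one nitrogen, N1. C3 has become the central carbon of an isocyanate group, doubly bonded to N1 and to the oxygen it carried from the start. N9 and N8 leave as dinitrogen, a neutral molecule, and the formal charges of the azide chain are gone from the drawing. The drawings fix the connectivity at the two ends of the step and say nothing of the path between them.

As drawn, this reaction is a Curtius rearrangement; a card of that class is counted over 58 such reactions that we have computed ourselves, each with a path that joins its two ends; all of them start from an acyl azide in which a tertiary carbon shifts (Curtius). A barrier counts from the minimum at the reactant end of the path; all energies are electronic, at ωB97M-V/def2-TZVP//B3LYP-D3(BJ)/def2-SVP in the gas phase. From 28.1 kcal/mol to 31.1 kcal/mol run the middle eight tenths of the card's barriers; the median of all is 29.3 kcal/mol. The card's test on itself: each member is left out in turn and given the median of the others; the mean absolute error is 1.0 kcal/mol, and 95% of the estimates lie within two kcal/mol. For this reaction the estimate, the median of the other members, is 29.3 kcal/mol. Its calculated barrier is 30.6 kcal/mol. Among the card's barriers this one lies inside the span that holds eight of ten. The estimate came out 1.3 kcal/mol too low, a miss about as large as the card's mean error of 1.0 kcal/mol. At the saddle point, C4-N1: between 2.16 Å and 2.27 Å in eight of ten of the card's reactions, 2.23 Å by the card's estimate, 2.16 Å in the calculation; C4-C3: between 1.57 Å and 1.67 Å in eight of ten of the card's reactions, 1.63 Å by the card's estimate, 1.57 Å in the calculation; N1-N9: between 1.77 Å and 1.81 Å in eight of ten of the card's reactions, 1.79 Å by the card's estimate, 1.78 Å in the calculation. By how far its bonds have changed, this is an early transition state.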